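We start at the reactant end of the path, before any bond has started to change. The reaction as drawn is `COC(=O)C[C:8](=[O:4])[SiH:1](C)C>>COC(=O)C[C:8][O:4][SiH:1](C)C`. The step drawn here, read from left to right, is a 1,2-shift of silicon from carbon to oxygen in an acylsilane.

What is the molecule at this end? It is `COC(=O)C[C:8](=[O:4])[SiH:1](C)C`, a neutral open chain with no ring. Its carbonyl carbon C8 has three neighbours: O4 through a double bond, Si1 through a single bond, and a methylene carbon through a single bond.

What sits on silicon? Si1 bears one hydrogen and two methyl groups, and its fourth bond goes to C8. The hydrogen and the methyl groups carry no reaction labels, and they stay on Si1 at both ends of the drawing.

What sits next to C8? The methylene carbon links C8 to a methyl ester group, whose own carbonyl carbon holds a doubly bonded oxygen and a methoxy oxygen. This ester group stands one carbon away from C8, and the product is drawn with it unchanged.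

What is the molecule at the other end? It is `COC(=O)C[C:8][O:4][SiH:1](C)C`. The same atoms are joined in a new order: O4 stands between C8 and Si1. C8 has two bonds as drawn, one to O4 and one to the methylene carbon, and it carries no hydrogen, which makes it a carbene centre. No formal charge is drawn at either end.

Which bonds change between these two structures? Si1-O4 forms, a new bond from silicon to the oxygen. Si1-C8 breaks, and silicon leaves the carbon that held it in the reactant. C8-O4 drops to a single bond, drawn double at the reactant end and single at the product end. C8 and O4 remain bonded to each other at both ends, and silicon is the atom that moves between them.

Counted from the minimum at the reactant end of the path, the energies are electronic, at B3LYP-D3(BJ)/def2-SVP in the gas phase; how far a bond has come is measured by the share made of its change in Wiberg bond order from end to end of the path. This step's barrier is 36.4 kcal/mol and its reaction energy +29.9 kcal/mol. At the saddle point Si1-O4 measures 1.88 Å (bond order 0.41) and Si1-C8 measures 2.05 Å (bond order 0.46).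

53%: so far, on the mean, the two forming and breaking bonds have come at the saddle point; over 56 steps of the class, computed alike, the median is 53%, and the middle eight tenths run from 50% to 61%: this step lies inside that span. Halved at the median of their reaction energies, +31.7 kcal/mol, these steps show a median of 51% at the saddle points of the less uphill half and of 57% in the other half: in this class the bonds have come less far at the saddle points of the less uphill steps; this step is of the less uphill half. Three classes computed alike, in the order of their median reaction energies, each with that median and with the median of how far the bonds have come at its saddle points: a 1,3-dipolar cycloaddition of an azomethine imine to an alkyne, 58 steps: -58.4 kcal/mol, 24%; a [2,3]-sigmatropic rearrangement of an allylic sulfoxide or selenoxide (the Mislow-Evans type), 97 steps: -10.3 kcal/mol, 45%; this step's class, 56 steps: +31.7 kcal/mol, 53%. Within 8 points of the median of this step's class: there lie eight of ten or more of its steps, and so much a next step of the class has to allow for; less far the less uphill that next step is. At the more reliable ωB97M-V/def2-TZVP the median reaction energy for the [2,3]-sigmatropic rearrangement of an allylic sulfoxide or selenoxide would be about -1 kcal/mol in place of -10.3 kcal/mol. By experiment, the equilibrium between an allylic sulfoxide and its sulfenate usually lies on the side of the sulfoxide.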